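Start with me at the reactant end of the path, before any bond has started to change, where you have two molecules in front of you and nothing joins them yet. The reaction as drawn is `C=C/[CH:6]=[N+:9](/C)[O-:5].CC[C:1](C(F)(F)F)=[O:3]>>C=C[C@H:6]1[N:9](C)[O:5][C@@:1](CC)(C(F)(F)F)[O:3]1`. As drawn, from left to right, this step is a 1,3-dipolar cycloaddition of a nitrone to a carbonyl group.

Take the left-hand molecule. What is it? It is the nitrone `C=C/[CH:6]=[N+:9](/C)[O-:5]`, and its reacting atoms run C6, N9, O5. C6 is double-bonded to N9, N9 carries a formal positive charge and O5 carries a formal negative charge. What sits on those atoms? C6 bears one hydrogen and a vinyl group, and the carbon-carbon double bond of that vinyl group stands unchanged in the product as drawn. N9 bears a methyl group. O5 is bonded to N9 alone.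

Now the second molecule, the ketone `CC[C:1](C(F)(F)F)=[O:3]`. Its carbonyl carbon is C1 and its carbonyl oxygen is O3. C1 bears an ethyl group and a trifluoromethyl group, so the three fluorines stand on a carbon right next to a reacting atom.

Which bonds have to change? Read the labels across the arrow. C6-O3 forms, a new bond from the nitrone carbon to the carbonyl oxygen. O5-C1 forms, a new bond from the nitrone oxygen to the carbonyl carbon. Each molecule therefore gives one carbon and one oxygen to the new connections, and you count two bonds forming. C6-N9 drops to a single bond. O3-C1 drops to a single bond. N9-O5 is drawn as a single bond on both sides of the arrow.

What do you have at the other end? You have the product `C=C[C@H:6]1[N:9](C)[O:5][C@@:1](CC)(C(F)(F)F)[O:3]1`. C6, N9, O5, C1 and O3 are linked in one ring, and the formal charges on N9 and O5 are gone. C6 now bears its hydrogen, its vinyl group, N9 and O3. C1 bears its ethyl group, its trifluoromethyl group, O3 and O5. N9 keeps its methyl group. Both C6 and C1 are stereocentres as drawn.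

And between the two ends? At the saddle point the reacting atoms form a ring of five atoms, and the shape is endo.

How far a bond has come means the share that it has made of its change in Wiberg bond order between the path's two ends; energies are electronic, at B3LYP-D3(BJ)/def2-SVP, in the gas phase, counted from the complex of the two partners. The step has a barrier of 16.6 kcal/mol and a reaction energy of -0.5 kcal/mol. The saddle point in numbers: C6-O3 2.02 Å (bond order 0.33) and O5-C1 1.70 Å (bond order 0.60). There the two forming bonds have come 50% of their way on the mean; in its class, 31 steps computed alike, the median is 47% and eight of ten lie between 44% and 49%: this step lies at the upper edge of that span, within a point of its end. Of these steps the half with a reaction energy of -6.6 kcal/mol or under has its saddle points at a median of 46%, the other half at 47%: within a point of each other: in this class the two halves do not part; this step is of the less downhill half. Three classes, computed alike and ordered by their median reaction energies, each with that median and, behind it, the median of how far the bonds have come at its saddle points: 44 steps of the kind an uncatalysed four-centre hydrosilylation of a carbonyl group: -36.5 kcal/mol, 42%; 61 steps of the kind a concerted [3,3] rearrangement of an O-allylic thiono compound to the S-allylic thiolo compound: -10.7 kcal/mol, 43%; this step's own class, 31 steps: -6.6 kcal/mol, 47%. In this step's class the bonds have come within 3 points of the class's median in eight of ten or more of the steps: so much to allow for on a next step of the class. With the geometries unchanged, a better level, ωB97M-V/def2-TZVP, gives this step a reaction energy of -8.8 kcal/mol. At ωB97M-V/def2-TZVP the median reaction energy for this step's class would be about -14 kcal/mol in place of -6.6 kcal/mol.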